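Stand with me at the board and see only what a forecaster saw: `CC(C)O[C:6](=[O:7])[CH:10]=[C:4]=[O:2].CCC[CH:3]=[O:1]>>CCC[C@@H:3]1[O:7][C:6](OC(C)C)=[CH:10][C:4](=[O:2])[O:1]1`. The forecaster mistakenly placed C4, which is the ketene's own carbonyl carbon, between two carbonyl-type groups, and expected a strongly electrophilic carbon. It expected the aldehyde oxygen O1 to be a modest nucleophile for that carbon, and it pictured this approach as the dominant interaction.

What are you looking at? As drawn, from left to right, this step is a [4+2] cycloaddition of an alpha-oxoketene with a carbonyl compound to a 1,3-dioxin-4-one. Partner A is `CC(C)O[C:6](=[O:7])[CH:10]=[C:4]=[O:2]`, which bears O2, C4, C6, O7 and C10, and partner B is `CCC[CH:3]=[O:1]`, which bears O1 and C3. Read the labels with me. Two bonds form: O7-C3 joins the ester carbonyl oxygen of partner A to the aldehyde carbon, and C4-O1 joins the ketene carbon to the aldehyde oxygen. Along the way, C3-O1, O7-C6 and C10-C4 each drop to a single bond, and C6-C10 rises to a double bond.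

And O7-C3, what of that one? The forecaster reasoned that O7 would be a weaker nucleophile than O1. It mistakenly reasoned that C3 would become electrophilic only as O1 was used up, though an aldehyde carbon is electrophilic from the start and merely grows more so. For the saddle point it expected C4-O1 to be substantially formed and O7-C3 to stay long. The forecaster judged the ketene to be reactive and the aldehyde to be open to attack, and it inferred the height of the barrier from that. The forecaster reasoned that one advanced bond and one long bond would put overall progress in the middle, so it concluded that the transition state should be central.

Now open the calculation. What kind of path do you get? The path runs in one stage, and the saddle point on it carries a single imaginary frequency of 195i cm-1.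

How far apart are the reacting atoms there? Start from the finished ring, which has O7-C3 measuring 1.45 Å at the product end of the path. Then step back to the saddle point, with O7-C3 measuring 2.13 Å at the transition state. The forecast of 2.35 Å for O7-C3 was 0.22 Å too long. Do the same for the other new bond, which has C4-O1 measuring 1.40 Å at the product end of the path. At the saddle point you find C4-O1 measuring 1.89 Å at the transition state. On this bond, the forecast of 1.75 Å for C4-O1 was 0.14 Å too short, which counts as a hit. What does the imaginary mode do with the pair? Of the stretching of the two forming bonds in the imaginary mode, C4-O1 makes up 57%.

Lengths are one measure, and bond orders are another: the bond orders are of Wiberg's kind, in the IAO basis, at B3LYP-D3(BJ)/def2-SVP. The saddle point has O7-C3 with a bond order of 0.20 at the transition state and C4-O1 with a bond order of 0.34. Beside them you read C6-C10 with a bond order of 1.18, O7-C6 with a bond order of 1.53 and C10-C4 with a bond order of 1.44, then C3-O1 with a bond order of 1.62 and C4-O2 with a bond order of 1.98. How far have the two new bonds come? O7-C3 has covered 22% of the way to its product bond order, and C4-O1 has covered 36% of the way to its product bond order. On average the two forming bonds stand at 29% of their change in bond order. The blind forecast that the transition state would be central does not hold: this is an early transition state.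

Now the energies. Unless something else is named, an energy here is an electronic energy at ωB97M-V/def2-TZVP on geometries from B3LYP-D3(BJ)/def2-SVP in the gas phase, and a barrier is counted from the complex of the two partners. What do the partners pay to reach that structure? In the calculation, partner A carries an electronic distortion energy of partner A of 17.3 kcal/mol at B3LYP-D3(BJ)/def2-SVP in the gas phase. Partner B carries an electronic distortion energy of partner B of 5.4 kcal/mol at B3LYP-D3(BJ)/def2-SVP in the gas phase. Against these stands an electronic interaction energy of -21.8 kcal/mol between the two distorted partners at the transition state at B3LYP-D3(BJ)/def2-SVP in the gas phase. Which orbital pair sits closer, if you look at the frontier levels? The gap from the HOMO of partner B to the LUMO of partner A at B3LYP-D3(BJ)/def2-SVP, 5.3 eV, is smaller than the gap from the HOMO of partner A to the LUMO of partner B at B3LYP-D3(BJ)/def2-SVP, 6.5 eV. For the step from end to end, the calculation gives a -13.2 kcal/mol reaction energy in electronic energy between the minima at the two ends of the path at ωB97M-V/def2-TZVP//B3LYP-D3(BJ)/def2-SVP in the gas phase.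

So how high is the barrier? Keeping the structures of the saddle point and of the minima on both sides as B3LYP-D3(BJ)/def2-SVP gave them, the barrier in electronic energy above the complex of the two partners in the gas phase is 6.8 kcal/mol at B3LYP-D3(BJ)/def2-SVP, 6.5 kcal/mol at B3LYP-D3(BJ)/6-31G(d), 5.4 kcal/mol at PBE0-D3(BJ)/def2-SVP, 9.2 kcal/mol at ωB97X-D/def2-SVP and 10.7 kcal/mol at ωB97M-V/def2-TZVP. The blind forecast of 13.0 kcal/mol for the barrier in electronic energy above the complex of the two partners at ωB97M-V/def2-TZVP//B3LYP-D3(BJ)/def2-SVP in the gas phase was 2.3 kcal/mol too high.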